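Student: When people quote "the barrier" for `COc1cccc[c:7]1[B-:3]1([N:2](C)[Cl:5])OCCO1>>COc1cccc[c:7]1[N:2](C)[B:3]1OCCO1.[Cl-:5]`, which number do they mean?

Tutor: Start with the bonds: C7-N2 has to form, and C7-B3 and N2-Cl5 have to break. Now look at the reactant. B3 carries the formal negative charge and holds four atoms: C7, N2 and the two oxygens of a five-membered ring. N2 holds its methyl group, Cl5 and B3. C7 is the ring carbon next to the one with the methoxy group. As drawn, from left to right, this step is a shift of carbon from boron to nitrogen with loss of chloride.

Three things are open. How high is the saddle point on the way from reactant to product? How far does that height move when the same structures are handed to other levels? Where does the step end?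

For heights we need one convention: unless something else is named, barriers are counted from the reactant at its lowest located minimum and given in electronic energy, in a conductor-like polarizable continuum model of tetrahydrofuran, at ωB97M-V/def2-TZVP//B3LYP-D3(BJ)/ma-def2-SVP (with p functions on hydrogen); the geometries were optimised in that medium too. With that in place, the calculation finds a barrier of 20.2 kcal/mol at ωB97M-V/def2-TZVP//B3LYP-D3(BJ)/ma-def2-SVP (with p functions on hydrogen) in a conductor-like polarizable continuum model of tetrahydrofuran, in electronic energy, above the reactant at its lowest located minimum for this saddle point.

That is one quote of the barrier. Now hold the geometries still and change only the method that assigns them an energy. Level after level on the same structures (the saddle point and the minima on both sides, from B3LYP-D3(BJ)/ma-def2-SVP (with p functions on hydrogen)), the barrier in electronic energy above the reactant at its lowest located minimum in a conductor-like polarizable continuum model of tetrahydrofuran reads 9.6 kcal/mol at B3LYP-D3(BJ)/ma-def2-SVP (with p functions on hydrogen), 12.4 kcal/mol at B3LYP-D3(BJ)/def2-TZVP, 16.5 kcal/mol at PBE0-D3(BJ)/def2-TZVP, 18.9 kcal/mol at ωB97X-D/def2-TZVP and 20.2 kcal/mol at ωB97M-V/def2-TZVP.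

And where does the path lead? In `COc1cccc[c:7]1[N:2](C)[B:3]1OCCO1`, C7 is bonded to N2, B3 stays bonded to N2 and its two ring oxygens, and `[Cl-]` stands apart. The step shows a reaction energy of -75.7 kcal/mol at B3LYP-D3(BJ)/ma-def2-SVP (with p functions on hydrogen) in a conductor-like polarizable continuum model of tetrahydrofuran, in electronic energy, between the minima at the two ends of the path. It also has a reaction energy of -67.6 kcal/mol at ωB97M-V/def2-TZVP//B3LYP-D3(BJ)/ma-def2-SVP (with p functions on hydrogen) in a conductor-like polarizable continuum model of tetrahydrofuran, in electronic energy, between the minima at the two ends of the path.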